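`F[C@@H:7]([CH:9]=[CH2:1])[CH2:6][C:2](c1ccccc1)=[CH2:4]`

Reading the drawing first, for later me: C7 carries the fluorine and is bonded to the vinyl carbon C9 and to the methylene C6. C2 carries the phenyl group and sits between C6 and the methylene end C4.

The step as drawn: `F[C@@H:7]([CH:9]=[CH2:1])[CH2:6][C:2](c1ccccc1)=[CH2:4]>>F/[CH:7]=[CH:9]/[CH2:1][CH2:4][C:2](c1ccccc1)=[CH2:6]`.

As drawn, from left to right, this step is a Cope rearrangement.

C1-C4 forms and C7-C6 breaks. C9-C7 rises to a double bond, C6-C2 rises to a double bond, C1-C9 drops to a single bond and C2-C4 drops to a single bond. The six atoms of the ring at the saddle point lie roughly as in the boat form of cyclohexane.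

The forecaster reasoned that a boat would be disfavoured against a chair for the same molecule. It reasoned that the two substituents would then bring the barrier down. The phenyl group on C2 should delocalize the radical-like character developing there and should lower the barrier by that. The fluorine on C7 should weaken C7-C6 and add a small further lowering.

The forecaster reasoned that the product would trade a monosubstituted terminal alkene for one with a substituent on each carbon, which should be stabilizing. The forecaster thought that fluorine would like a vinylic carbon less than a saturated one. These two effects should nearly cancel and should leave the step slightly downhill.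

How high is the climb? Unless something else is named, an energy here is an electronic energy at ωB97M-V/def2-TZVP on geometries from B3LYP-D3(BJ)/def2-SVP in the gas phase and a barrier is counted from the reactant at its lowest located minimum.

The calculation gives a barrier of 46.4 kcal/mol at ωB97M-V/def2-TZVP//B3LYP-D3(BJ)/def2-SVP in the gas phase, in electronic energy, above the reactant at its lowest located minimum.

The blind forecast of 36.0 kcal/mol for the barrier in electronic energy above the reactant at its lowest located minimum at ωB97M-V/def2-TZVP//B3LYP-D3(BJ)/def2-SVP in the gas phase lies 10.4 kcal/mol under the calculated value.

Now the ladder of energies for this one saddle point. With zero-point energy in, the climb comes out as a barrier of 45.1 kcal/mol at ωB97M-V/def2-TZVP//B3LYP-D3(BJ)/def2-SVP in the gas phase, in electronic energy with zero-point energy, above the reactant at its lowest located minimum. The next rung is a barrier of 44.6 kcal/mol at ωB97M-V/def2-TZVP//B3LYP-D3(BJ)/def2-SVP in the gas phase, in enthalpy, above the reactant at its lowest located minimum. Harmonic free energy appears as a barrier of 46.6 kcal/mol at ωB97M-V/def2-TZVP//B3LYP-D3(BJ)/def2-SVP in the gas phase, in free energy (harmonic, 1 atm), above the reactant at its lowest located minimum. Treating the low modes after Grimme yields a barrier of 46.0 kcal/mol at ωB97M-V/def2-TZVP//B3LYP-D3(BJ)/def2-SVP in the gas phase, in free energy (low modes after Grimme, 1 atm), above the reactant at its lowest located minimum.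

A standard state is the reference concentration at which the free energy of a dissolved species is counted, the same for every species in the balance.

Switching the standard state, the harmonic treatment stands at a barrier of 46.6 kcal/mol at ωB97M-V/def2-TZVP//B3LYP-D3(BJ)/def2-SVP in the gas phase, in free energy (harmonic, 1 M), above the reactant at its lowest located minimum. The Grimme treatment stands at a barrier of 46.0 kcal/mol at ωB97M-V/def2-TZVP//B3LYP-D3(BJ)/def2-SVP in the gas phase, in free energy (low modes after Grimme, 1 M), above the reactant at its lowest located minimum.

Where does the step lead?

The path shows a reaction energy of 1.8 kcal/mol at ωB97M-V/def2-TZVP//B3LYP-D3(BJ)/def2-SVP in the gas phase, in electronic energy, between the minima at the two ends of the path.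

The geometry level shows a reaction energy of 1.2 kcal/mol at B3LYP-D3(BJ)/def2-SVP in the gas phase, in electronic energy, between the minima at the two ends of the path.

The step has a reaction energy of 1.4 kcal/mol at ωB97M-V/def2-TZVP//B3LYP-D3(BJ)/def2-SVP in the gas phase, in electronic energy, between the reactant and the product, each at its lowest located minimum.

The blind forecast of -2.0 kcal/mol for the reaction energy in electronic energy between the reactant and the product, each at its lowest located minimum at ωB97M-V/def2-TZVP//B3LYP-D3(BJ)/def2-SVP in the gas phase lies 3.4 kcal/mol under the calculated value.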